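Where between reactant and product does the saddle point of this step lie? Let us put the step on the board: `C[C:3](CC(F)(F)F)([CH3:4])[N+:6](=[O:5])[O-:8]>>C[C:3](CC(F)(F)F)=[CH2:4].[N:6](=[O:5])[OH:8]`. As drawn, from left to right, this step is a five-centre loss of nitrous acid from a nitroalkane.

We read the left side slowly. C3 carries a methyl group, a second methyl group whose carbon is C4 and which holds H4, a methylene that bears the trifluoromethyl group, and the nitrogen N6. N6 carries O5 and O8; N6 has the formal positive charge and O8 the formal negative one. On the right, the former H4 is bonded to O8, and C3 and C4 are joined by a double bond. So H4-O8 forms, H4-C4 breaks, C3-N6 breaks, and C4-C3 rises to a double bond. We mark H4, C4, C3, N6 and O8 on the board as the reacting atoms.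

Now the open questions. Does this take one stage or several? Does the hydrogen leave C4 and arrive at O8 as one motion? How stretched is C3-N6 at the crossing? And how high is that crossing?

The path has a single stage. For the hydrogen, along the path H4-C4 and H4-O8 change together. We start the geometry at the reactant, with H4-C4 at 1.10 Å at the reactant end of the path and C3-N6 at 1.56 Å. The optimised saddle point has lengths of 1.26 Å for H4-O8 and 1.37 Å for H4-C4 and 2.26 Å for C3-N6 at the transition state.

How far has each bond come? First the convention: charges are IAO charges and bond orders are Wiberg bond orders in the IAO basis, at B3LYP-D3(BJ)/def2-SVP. For the hydrogen, H4-O8 has covered 53% of the way to its product bond order at the transition state, and H4-C4 has covered 59% of the way to its product bond order. For the nitrogen, C3-N6 has covered 75% of the way to its product bond order. The three forming and breaking bonds have made 62% of their change in bond order on average, with a synchronicity of 0.90 at the transition state. The saddle point is late.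

Which way does charge move on the way up? At the nitrogen we set N6 with a charge of 0.54 e at the reactant end of the path beside N6 with a charge of 0.27 e at the transition state. At the travelling hydrogen we set H4 with a charge of 0.15 e at the reactant end of the path beside H4 with a charge of 0.28 e at the transition state.

How high is the crossing? Unless the sentence names something else, read every energy as electronic energy with zero-point energy at ωB97M-V/def2-TZVP on geometries from B3LYP-D3(BJ)/def2-SVP in the gas phase and every barrier as measured from the reactant at its lowest located minimum. In the calculation, level after level on the same structures (the saddle point and the minima on both sides, from B3LYP-D3(BJ)/def2-SVP), the barrier in electronic energy with zero-point energy above the reactant at its lowest located minimum in the gas phase reads 37.5 kcal/mol at B3LYP-D3(BJ)/def2-SVP, 46.1 kcal/mol at M06-2X/6-31G(d), 42.0 kcal/mol at M06-2X/def2-TZVP, 38.2 kcal/mol at PBE0-D3(BJ)/def2-TZVP and 40.4 kcal/mol at ωB97M-V/def2-TZVP.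

Where does the step end? The calculation arrives at a reaction energy that comes to 16.8 kcal/mol between the separate, relaxed molecules of the two sides, in electronic energy with zero-point energy at ωB97M-V/def2-TZVP//B3LYP-D3(BJ)/def2-SVP in the gas phase.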